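Which bonds change when `C[Si](C)(C)C[C:7]1=[N:3][C@H:4](C)[CH2:1]1>>C[Si](C)(C)C[C:7](=[CH2:1])/[N:3]=[CH:4]/C` runs, and how high is its barrier?

Start with the bonds that have to be made and broken. C1-C4 breaks. C1-C7 rises to a double bond. N3-C4 rises to a double bond. C7-N3 drops to a single bond. No pair of atoms that stands apart in the reactant is joined in the product, and one ring bond is all that has to be cut.

Now read the left side atom by atom. The reactant is a four-membered ring: C1 is bonded to C7, C7 carries a double bond to N3, N3 is bonded to C4, and C4 is bonded back to C1. C1 is a ring methylene with its two hydrogens. C4 holds one hydrogen and a methyl group, and it is a stereocentre as drawn. C7 bears the trimethylsilylmethyl group, which reaches silicon through one methylene carbon.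

Then the right side. The ring is gone and an open chain stands in its place, running C1, C7, N3, C4. C1 is a methylene end, doubly bonded to C7. C7 keeps the trimethylsilylmethyl group and is singly bonded to N3. N3 is doubly bonded to C4, and C4 holds its hydrogen and its methyl group; the stereocentre of the reactant has no counterpart here. That double bond is drawn trans, with C7 and the methyl group of C4 on opposite sides.

Follow the electrons as the structures draw them. Two pairs are on the move around the ring: the pair of C1-C4 and the second pair of C7-N3 become the second pairs of C1-C7 and N3-C4. The bonds of the trimethylsilylmethyl group and of the methyl group on C4 stay as drawn from one side to the other.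

Each number in a solvent rests on single points at the gas-phase geometries, in electronic energy at B3LYP-D3(BJ)/def2-SVP, and is set against the gas phase; the barrier is counted from the minimum at the reactant end of the path; up to 0.5 kcal/mol counts as about the same. For this ring opening the calculation finds a barrier of 32.4 kcal/mol in the gas phase. For acetonitrile, the conductor-like model raises the barrier by 0.9 kcal/mol; SMD raises it by 1.6 kcal/mol. For toluene, the conductor-like model raises the barrier by 0.5 kcal/mol; SMD raises it by 0.9 kcal/mol: the first counts as about the same as in the gas phase. In the conductor-like model the barrier comes out about the same in acetonitrile and in toluene: 0.4 kcal/mol apart. Charges are IAO charges. The labelled atoms are the ring atoms C1, N3, C4 and C7 as drawn, and at them C1-C4 breaks, C1-C7 and N3-C4 each rise to a double bond, and C7-N3 drops to a single bond. The labelled atoms bear 0.12 e more charge, whatever its sign, at the transition state than at the reactant end of the path. Of every 100 steps computed alike whose labelled atoms bear over 0.10 e more charge, signs aside, at the transition state, acetonitrile in the conductor-like model lowers the barrier in 64, leaves it about the same in 21 and raises it in 15: this step is one of the 15 with the higher barrier; in SMD acetonitrile raises this step's barrier.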